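`C[C:7]([CH:3]=[CH2:8])=[CH2:4].O=C/[CH:2]=[CH:9]/Cl`

Six carbon atoms make up the ring in which everything changes: C8, C3, C7 and C4 of the diene `[CH2:8]=[CH:3][C:7](=[CH2:4])C`, and C2 and C9 of its partner `O=C/[CH:2]=[CH:9]/Cl`. C7 bears the methyl group, C2 the aldehyde group, C9 the chlorine atom. Written with its labels, the reaction is `C[C:7]([CH:3]=[CH2:8])=[CH2:4].O=C/[CH:2]=[CH:9]/Cl>>C[C:7]1=[CH:3][CH2:8][C@@H:2](C=O)[C@H:9](Cl)[CH2:4]1`.

Which bonds must change? Two bonds form, C8-C2 and C4-C9, and they close the six-membered carbocycle of the product `C[C:7]1=[CH:3][CH2:8][C@@H:2](C=O)[C@H:9](Cl)[CH2:4]1`. C8-C3 drops to a single bond, C7-C4 drops to a single bond, and C2-C9 drops to a single bond. C3-C7 rises to a double bond. The saddle point located for this step is exo, with the diene s-cis.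

How high does this saddle point lie? A height needs a convention before it can be quoted. Here, energies are given in electronic energy at ωB97M-V/def2-TZVP//B3LYP-D3(BJ)/def2-SVP in the gas phase, unless something else is named, and a barrier is counted from the separated molecules. Under that convention the step has a barrier in electronic energy above the separated molecules at ωB97M-V/def2-TZVP//B3LYP-D3(BJ)/def2-SVP in the gas phase that comes to 18.3 kcal/mol.

What do other levels of theory give for the same saddle point, if the geometries are kept as they are? Side by side, on the geometries optimised at B3LYP-D3(BJ)/def2-SVP, the saddle point's and those of the minima on both sides, the barrier in electronic energy above the separated molecules in the gas phase comes to 10.5 kcal/mol at B3LYP-D3(BJ)/def2-SVP, 20.4 kcal/mol at B3LYP/6-31G(d), 8.7 kcal/mol at PBE0-D3(BJ)/def2-SVP, 12.6 kcal/mol at PBE0-D3(BJ)/def2-TZVP and 18.3 kcal/mol at ωB97M-V/def2-TZVP.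

How does each of these numbers stand against the level at which the geometries were optimised? Take the level that shares its functional name with the geometry's own: set against B3LYP-D3(BJ)/def2-SVP, B3LYP/6-31G(d)//B3LYP-D3(BJ)/def2-SVP raises the barrier, counted from the separated molecules, by 9.9 kcal/mol, both in electronic energy in the gas phase (this shift includes the effect of dropping the dispersion correction).

What happens when the functional is exchanged and the basis set is kept? In that case, set against B3LYP-D3(BJ)/def2-SVP, PBE0-D3(BJ)/def2-SVP//B3LYP-D3(BJ)/def2-SVP lowers the barrier, counted from the separated molecules, by 1.8 kcal/mol, both in electronic energy in the gas phase.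

And with that second functional in its other basis set? Here, set against B3LYP-D3(BJ)/def2-SVP, PBE0-D3(BJ)/def2-TZVP//B3LYP-D3(BJ)/def2-SVP raises the barrier, counted from the separated molecules, by 2.1 kcal/mol, both in electronic energy in the gas phase.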